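`O=[C:5]1CN[CH2:1]1.C=[C:7]=[O:4]>>C=[C:7]1[O:4][C:5](=O)CN[CH2:1]1` shows a four-membered amino ketone ring meeting a ketene, and a six-membered lactone with an exocyclic methylene group coming out of it. Read off the drawing, C1-C7 forms, C5-O4 forms and C1-C5 breaks, so the ketene's carbonyl unit is inserted into the ring bond between the ketone carbon and a neighbouring methylene group. In the calculation the reactant end of the path is one complex in which the two partners lie side by side.

The Wiberg bond orders (IAO basis, at B3LYP-D3(BJ)/def2-SVP) of the bonds that change, each at the reactant end of the path, at the transition state and at the product end: C1-C7 0.00, 0.39, 1.00; C5-O4 0.00, 0.21, 1.04; C1-C5 0.95, 0.37, 0.00; C7-O4 2.02, 1.56, 0.99. C1-C5 is the ring bond of the azetidinone between its carbonyl carbon and a methylene carbon next to nitrogen, and C5-O4 joins that carbonyl carbon to the ketene oxygen; at the transition state C1-C5, which breaks, has gone through 61% of its change in bond order, the most among the bonds that form or break, and C5-O4, which forms, through 20%, the least.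

In e, and once more in the order reactant end of the path, transition state, product end, the labelled atoms bear these IAO charges, at B3LYP-D3(BJ)/def2-SVP: C1 -0.20, -0.26, -0.16; C5 0.39, 0.48, 0.52; O4 -0.30, -0.42, -0.30; C7 0.44, 0.34, 0.20. O4 is the terminal oxygen of the ketene, which ends as the ring oxygen of the lactone, bonded to C5 and C7; O4 is more negative at the transition state than at either end of the path: by 0.12 e than at the reactant end, by 0.12 e than at the product end. C7 is the central carbon of the ketene, placed between O4 and the terminal methylene group, and on the way to the transition state O4 and C7 have become more negative by 0.12 e and 0.10 e: the two largest such shifts among the labelled atoms. Signs left aside, there is more charge on the labelled atoms at the transition state than at the reactant end of the path or at the product end. The Wiberg orders of an atom's own changing bonds, summed at the reactant end of the path, then at the transition state, then at the product end: O4 (C5-O4 and C7-O4): 2.02, 1.77, 2.03, with its lowest value at the transition state; C7 (C1-C7 and C7-O4): 2.02, 1.95, 1.99, with less than 0.10 between the three. Lowest at the transition state, by 0.10 or more against both ends, in 95, neither lowest nor highest by that much in 5, highest in 0: that is how the sum of the orders of an atom's changing bonds stands in every 100 labelled atoms, in the steps computed for this set as this one was, that have two or more such bonds and are more negative at the transition state than at either end of the path; O4 is among the 95 with the lowest sum at the transition state. For the four-atom ring of reacting atoms C1, C5, O4 and C7 at the transition state, the calculation gives a 53.9 kcal/mol barrier in electronic energy above the separated molecules at ωB97M-V/def2-TZVP//B3LYP-D3(BJ)/def2-SVP in the gas phase.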